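`C[C@H:5]1[CH:3]=[C:9](c2cc(F)cc(F)c2)[CH2:8][N:1]=[N:6]1`

A: The bonds to settle are C5-N6 and C8-N1, in `C[C@H:5]1[CH:3]=[C:9](c2cc(F)cc(F)c2)[CH2:8][N:1]=[N:6]1>>C/[CH:5]=[CH:3]/[C:9](c1cc(F)cc(F)c1)=[CH2:8].[N:1]#[N:6]`.

B: What becomes of them?

A: C5-N6 and C8-N1 both break, and the ring opens. No new pair of atoms is joined. C5-C3 and C9-C8 rise to double bonds, C3-C9 drops to a single bond, and N1-N6 gains triple-bond character. As drawn, from left to right, this step is a retro-Diels-Alder loss of dinitrogen from a 3,6-dihydropyridazine to a diene.

B: Let me read the carbons off the drawing. C5 carries the methyl group, C9 the difluorophenyl ring, C8 is a methylene end, and C3 bears one hydrogen.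

A: Yes. These four carbons become the chain of the diene, and the two nitrogens leave as dinitrogen.

B: Then the open questions concern the energy. How high is the saddle point above the reactant? And when one saddle point can be quoted in several kinds of energy, how far does the figure move from one kind to the next?

A: Start with the convention: unless something else is named, an energy here is an electronic energy at ωB97M-V/def2-TZVP on geometries from B3LYP-D3(BJ)/def2-SVP in the gas phase, and a barrier is counted from the reactant at its lowest located minimum. On that footing the step faces a barrier of 12.1 kcal/mol in electronic energy above the reactant at its lowest located minimum at ωB97M-V/def2-TZVP//B3LYP-D3(BJ)/def2-SVP in the gas phase.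

B: Now add the zero-point energy. What stands there?

A: With that term the step carries a barrier of 10.3 kcal/mol in electronic energy with zero-point energy above the reactant at its lowest located minimum at ωB97M-V/def2-TZVP//B3LYP-D3(BJ)/def2-SVP in the gas phase.

B: And the enthalpy?

A: Here the calculation has a barrier of 10.5 kcal/mol in enthalpy above the reactant at its lowest located minimum at ωB97M-V/def2-TZVP//B3LYP-D3(BJ)/def2-SVP in the gas phase.

B: Free energy next, with every mode treated as harmonic.

A: That treatment brings a barrier of 10.1 kcal/mol in free energy (harmonic, 1 atm) above the reactant at its lowest located minimum at ωB97M-V/def2-TZVP//B3LYP-D3(BJ)/def2-SVP in the gas phase.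

B: What about the low modes, handled after Grimme?

A: Handled that way, they leave a barrier of 10.1 kcal/mol in free energy (low modes after Grimme, 1 atm) above the reactant at its lowest located minimum at ωB97M-V/def2-TZVP//B3LYP-D3(BJ)/def2-SVP in the gas phase.

B: That leaves the standard state. What does the term mean?

A: A standard state is the reference concentration at which a dissolved species has its free energy quoted, so that all species stand on a common footing. With harmonic modes the step then has a barrier of 10.1 kcal/mol in free energy (harmonic, 1 M) above the reactant at its lowest located minimum at ωB97M-V/def2-TZVP//B3LYP-D3(BJ)/def2-SVP in the gas phase. With the Grimme treatment it has a barrier of 10.1 kcal/mol in free energy (low modes after Grimme, 1 M) above the reactant at its lowest located minimum at ωB97M-V/def2-TZVP//B3LYP-D3(BJ)/def2-SVP in the gas phase.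

B: And where does the step lead, once the diene and dinitrogen are apart?

A: The step shows a reaction energy in electronic energy between the minima at the two ends of the path at B3LYP-D3(BJ)/def2-SVP in the gas phase that comes to -31.3 kcal/mol. It also shows a reaction energy in electronic energy between the minima at the two ends of the path at ωB97M-V/def2-TZVP//B3LYP-D3(BJ)/def2-SVP in the gas phase that comes to -35.8 kcal/mol.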